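Take the reactant end of the path, where every bond still stands as drawn: `CC(C)(C=O)[C:3]#[CH:5].C[S:9][OH:6]>>CC(C)(C=O)/[CH:3]=[CH:5]/[S@@:9](C)=[O:6]`. Trust only what the drawing shows. The left side holds two molecules. One has C3 and C5 sharing a triple bond; C5 carries a hydrogen, and C3 is bonded to a quaternary carbon bearing two methyl groups and an aldehyde group. In the other, S9 carries a methyl group and O6, and O6 carries H6. The right side holds one molecule. There the former H6 sits on C3, S9 sits on C5, and O6 remains on S9 with a double bond drawn between them. Two bonds form, C3-H6 and C5-S9, and one breaks, O6-H6. C3-C5, triple on the left, is drawn double on the right. In the drawing S9 and the quaternary carbon stand on opposite sides of C3-C5, so H6 and S9 stand on the same side. The aldehyde group and all three methyl groups look the same on both sides. As drawn, from left to right, this step is a syn addition of a sulfenic acid to an alkyne over five centres, giving the vinyl sulfoxide.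

A drawing holds no distance and no energy. Those come from the calculation, and its terms need fixing. Here energies are given in electronic energy at B3LYP-D3(BJ)/def2-SVP in the gas phase and a barrier is counted from the complex of the two partners, unless something else is named. Likewise, the bond orders are of Wiberg's kind, in the IAO basis.

Look at H6 and S9 on the climb: how long are C3-H6, C5-S9 and O6-H6 there? 25% into the stretch of the path in which the bonds change, the electronic energy at B3LYP-D3(BJ)/def2-SVP in the gas phase stands at 12.8 kcal/mol above the complex of the two partners; C3-H6 is 1.80 Å long (bond order 0.11), C5-S9 is 2.58 Å long (0.18), O6-H6 is 1.01 Å long (0.75). Where does the transition state lie? The transition state comes at 49% of the stretch of the path in which the bonds change. How high does it stand? The climb comes out as a 17.1 kcal/mol barrier at B3LYP-D3(BJ)/def2-SVP in the gas phase, in electronic energy, above the complex of the two partners. Beside it stands a 19.6 kcal/mol barrier at ωB97M-V/def2-TZVP//B3LYP-D3(BJ)/def2-SVP in the gas phase, in electronic energy, above the complex of the two partners.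

And at the transition state itself, what do C3-H6, C5-S9 and O6-H6 look like? 49% into the stretch of the path in which the bonds change, the electronic energy at B3LYP-D3(BJ)/def2-SVP in the gas phase stands at 17.1 kcal/mol above the complex of the two partners; C3-H6 is 1.49 Å long (bond order 0.33), C5-S9 is 2.31 Å long (0.43), O6-H6 is 1.14 Å long (0.54). Judged by the bond orders, is that transition state early or late? Early or late is judged here by the bond orders: on average the three forming and breaking bonds have come 39% of their way at the transition state (early under 40%, late over 60%), which makes it early; the place on the way, in per cent of the stretch, is a second measure. Does H6 leave O6 at the pace at which it arrives on C3, or do O6-H6 and C3-H6 part company? Along the path O6-H6 and C3-H6 change together. And at the transition state, is either of those two bonds ahead? O6-H6 and C3-H6 are about equally far along at the transition state. What of C5-S9, the bond from S9 to C5? C5-S9 has made half of its change by 49% of the stretch of the path in which the bonds change. The path runs in one stage.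

Now H6 and S9 once more, at the last point of the stretch: how long are the three bonds there? 99% into the stretch of the path in which the bonds change, the electronic energy at B3LYP-D3(BJ)/def2-SVP in the gas phase stands at 8.9 kcal/mol below the complex of the two partners; C3-H6 is 1.10 Å long (bond order 0.86), C5-S9 is 1.87 Å long (0.83), O6-H6 is 1.89 Å long (0.06). The point at 99% of that stretch is not the path's end: its energy stands 7.5 kcal/mol above the minimum at the product end of the path. The calculation gives a -16.4 kcal/mol reaction energy at B3LYP-D3(BJ)/def2-SVP in the gas phase, in electronic energy, between the minima at the two ends of the path. A basis as small as def2-SVP describes oxidised sulfur poorly. With the geometries unchanged, a better level, ωB97M-V/def2-TZVP, gives this step a reaction energy of -24.6 kcal/mol.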